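`C=C[S:1]C.C[C:9](=[O:4])[O:8][OH:5]`

What sits at the reacting atoms? The sulfur S1 of `C=C[S:1]C` carries two groups: a methyl group and a vinyl group, whose carbon-carbon double bond is joined directly to S1. The other molecule, `C[C:9](=[O:4])[O:8][OH:5]`, is peracetic acid. Its C9 carries a methyl group, a double bond to O4 and a single bond to O8. O8 is bonded to O5, and O5 carries H5, the one hydrogen on oxygen. The reaction as drawn is `C=C[S:1]C.C[C:9](=[O:4])[O:8][OH:5]>>C=C[S@:1](C)=[O:5].C[C:9]([OH:4])=[O:8]`. The step drawn here, read from left to right, is an oxidation of a sulfide or thiophene at sulfur by a peracid.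

Which bonds form and which break? Two of each. S1-O5 forms and O5-O8 breaks, so O5 passes from the peroxide unit to sulfur. O5-H5 breaks and H5-O4 forms, so the hydrogen passes from O5 to the carbonyl oxygen O4 of the same molecule.

What happens at C9? Neither of its bonds to oxygen breaks, but both change as drawn. O8-C9 rises to a double bond, and C9-O4 drops to a single bond. The bond from C9 to its methyl group stays as it is. The oxygen that carried the peroxide link becomes the new carbonyl oxygen.

What of the groups on sulfur? The vinyl and methyl groups stand on neither list of changed bonds, and the carbon-carbon double bond stays in place.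

What comes out? A sulfoxide, `C=C[S@](C)=O`, whose sulfur now bears oxygen as a third substituent and is drawn with a defined configuration, and acetic acid, `CC(=O)O`.

On geometries from B3LYP-D3(BJ)/def2-SVP throughout: electronic energies in the gas phase, with barriers from the separated molecules. This step's barrier is 9.2 kcal/mol at B3LYP-D3(BJ)/def2-SVP and 7.4 kcal/mol at B3LYP-D3(BJ)/def2-TZVP: it moves by -1.8 kcal/mol. Of its class 56 steps are computed alike: for them that move has a median of +0.6 kcal/mol, and eight of ten lie between -0.8 kcal/mol and +2.1 kcal/mol: this step lies under the lower end of that span. The barrier at B3LYP-D3(BJ)/def2-SVP with the class's median added came within 1.5 kcal/mol of the barrier at B3LYP-D3(BJ)/def2-TZVP in eight of ten or more of these steps: allow for as much on a next step of the class. For this step the sum is 9.8 kcal/mol and the barrier at B3LYP-D3(BJ)/def2-TZVP 7.4 kcal/mol: 2.4 kcal/mol apart, outside the allowance.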